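`COc1cccc(-c2ccc3[c:2]([C:3](=[O:6])[O-:10])[n:5][o:4][c:7]3c2)c1`

Read as drawn, the substrate is an anion built around a five-membered ring of one nitrogen, one oxygen and three carbons, fused to a benzene ring that carries a methoxy-substituted phenyl group. The attention belongs on the five-membered ring and its substituent. C2 bears the carboxylate group, whose carbon is C3 and whose oxygens are O6 and O10, and the formal negative charge stands on O10. C2 is also bonded to N5, N5 to O4, and O4 to C7, a carbon of the benzene ring. The nitrogen and the oxygen of the ring are thus bonded directly to each other.

The reaction as drawn is `COc1cccc(-c2ccc3[c:2]([C:3](=[O:6])[O-:10])[n:5][o:4][c:7]3c2)c1>>COc1cccc(-c2ccc([C:2]#[N:5])[c:7]([O-:4])c2)c1.[C:3](=[O:6])=[O:10]`.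

The step drawn here, read from left to right, is a Kemp decarboxylation, in which a 1,2-benzisoxazole-3-carboxylate loses carbon dioxide as the N-O bond breaks, drawn as one step.

On the right of the arrow, C2 and N5 are the two atoms of a cyano group, which stands on the ring carbon next to C7. O4 remains on C7 and now holds the formal negative charge, while C3, O6 and O10 make up carbon dioxide. The methoxy-substituted phenyl group stands on the benzene ring on both sides of the arrow, and none of its bonds appears among those that break. Two bonds break as drawn, C3-C2 and N5-O4.

Following C3-C2 and N5-O4 along the path takes energies and bond orders. What follows is electronic energy at B3LYP-D3(BJ)/ma-def2-SVP (with p functions on hydrogen) in a conductor-like polarizable continuum model of acetonitrile, with each barrier counted from the minimum at the reactant end of the path, wherever nothing else is named; the geometries were optimised in that medium too. Charges are IAO charges and bond orders are Wiberg bond orders in the IAO basis.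

Look at the lengths of C3-C2 and N5-O4 on the climb. At 27% of the stretch of the path in which the bonds change, the electronic energy at B3LYP-D3(BJ)/ma-def2-SVP (with p functions on hydrogen) in a conductor-like polarizable continuum model of acetonitrile is 14.0 kcal/mol above the minimum at the reactant end of the path, with C3-C2 at 1.62 Å (bond order 0.78), N5-O4 at 1.79 Å (0.74).

How high does the energy stand at the saddle point? The calculation finds a barrier of 20.7 kcal/mol above the minimum at the reactant end of the path, in electronic energy at B3LYP-D3(BJ)/ma-def2-SVP (with p functions on hydrogen) in a conductor-like polarizable continuum model of acetonitrile. Beside it stands a barrier of 28.3 kcal/mol above the minimum at the reactant end of the path, in electronic energy at ωB97M-V/def2-TZVP//B3LYP-D3(BJ)/ma-def2-SVP (with p functions on hydrogen) in a conductor-like polarizable continuum model of acetonitrile.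

Where does the transition state lie? Early or late is judged here by the bond orders: on average the two breaking bonds have come 56% of their way at the transition state (early under 40%, late over 60%), which makes it central; the place on the way, in per cent of the stretch, is a second measure. On that second measure, 56% of the stretch of the path in which the bonds change lies before the transition state.

The path runs in one stage. Within it, do the two bonds change together or one after the other? Along the path N5-O4 changes before C3-C2. In the computed profile, N5-O4 reaches half of its change at 43% of the stretch of the path in which the bonds change, and C3-C2 reaches half of its change at 59% of that stretch.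

Which of C3-C2 and N5-O4 has come further at the saddle point itself? At the transition state, C3-C2 is less advanced than N5-O4.

Beyond the saddle point, the bonds to look at are again C3-C2 and N5-O4. At 100% of the stretch of the path in which the bonds change, the electronic energy at B3LYP-D3(BJ)/ma-def2-SVP (with p functions on hydrogen) in a conductor-like polarizable continuum model of acetonitrile is 4.7 kcal/mol above the minimum at the reactant end of the path, with C3-C2 at 2.28 Å (bond order 0.07), N5-O4 at 2.52 Å (0.04). From the point at 100% of that stretch the energy has 27.5 kcal/mol yet to fall to the minimum at the product end of the path. The step as a whole has a reaction energy of -22.8 kcal/mol between the minima at the two ends of the path, in electronic energy at B3LYP-D3(BJ)/ma-def2-SVP (with p functions on hydrogen) in a conductor-like polarizable continuum model of acetonitrile.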